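What happens in this step, and how high is its barrier? The groups on the reacting atoms can be read straight from the drawing: `C/[N+:1]([CH2-:7])=[CH:9]\C#N.C[C:5](C=O)=[CH2:8]>>C[N:1]1[CH2:7][C@:5](C)(C=O)[CH2:8][C@@H:9]1C#N`

The step drawn here, read from left to right, is a 1,3-dipolar cycloaddition of an azomethine ylide to an alkene.

Start with the ylide, `C/[N+:1]([CH2-:7])=[CH:9]\C#N`. N1 carries a methyl group and a formal positive charge, and it is bonded to two further carbons: C7, a methylene end with a formal negative charge, and C9, joined to N1 by a double bond and bearing one hydrogen and a cyano group. Now the alkene, methacrolein, `C[C:5](C=O)=[CH2:8]`. Its double bond runs from C8, a methylene end, to C5, which bears a methyl group and a formyl group and has no hydrogen. So each partner has one end with hydrogens and no substituent, C7 in the ylide and C8 in the alkene, and one end with substituents, C9 and C5.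

Two new carbon-carbon bonds are drawn: C9-C8 forms, and C7-C5 forms. The cyano-bearing end of the ylide thus joins the methylene end of the alkene, and the methylene end of the ylide joins the end with the methyl and formyl groups. C8-C5 and N1-C9 each drop to a single bond.

The product, `C[N:1]1[CH2:7][C@:5](C)(C=O)[CH2:8][C@@H:9]1C#N`, has a new saturated five-membered ring of N1, C7, C5, C8 and C9. N1 is now neutral and still bears its methyl group, C5 is a quaternary carbon with its methyl and formyl groups, and C9 bears its hydrogen and the cyano group. C5 and C9 are stereocentres, each drawn with a defined configuration. The transition state of this step is endo, with the formyl group s-cis to the reacting C8-C5 double bond.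

Both barriers are electronic energies in the gas phase, counted from the complex of the two partners, on geometries from B3LYP-D3(BJ)/def2-SVP. From the separated molecules this step's barrier at B3LYP-D3(BJ)/def2-SVP reads -6.5 kcal/mol: the minus sign means that the saddle point lies below them; they first bind to a complex 7.6 kcal/mol below them, and from that complex the barriers here are counted. Keep basis-set superposition in mind: with a double-zeta basis, partners that sit close use each other's basis functions, so the complex and the saddle point both come out a few kcal/mol too low relative to the separated molecules. +0.5 kcal/mol: by so much this step's barrier moves from B3LYP-D3(BJ)/def2-SVP, 1.1 kcal/mol, to ωB97M-V/def2-TZVP, 1.6 kcal/mol. For that change the class's median is +1.5 kcal/mol over 308 steps computed alike; eight of ten lie between +0.4 kcal/mol and +2.5 kcal/mol; this step lies inside that span. What to allow for on a next step of this class computed alike: 1.1 kcal/mol around the barrier at B3LYP-D3(BJ)/def2-SVP with the class's median added, as in eight of ten or more of these steps. On this step itself 1.1 kcal/mol with the median added gives 2.6 kcal/mol, 1.0 kcal/mol from the 1.6 kcal/mol at ωB97M-V/def2-TZVP: within that allowance; with nothing added the two barriers lie 0.5 kcal/mol apart; this step is one of the 308 steps counted.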